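Notes to self, nitrone step. Reactant end of the path: two separate molecules, every bond still as drawn on the left. `[O-:3][N+:4]1=[CH:1]CCC1` is a five-membered ring. In it N4 carries O3 and is double-bonded to C1, with a formal plus on N4 and a formal minus on O3. `[CH2:5]=[N:7]C(F)(F)F` is an open chain: C5 is a methylene end, double-bonded to N7, and N7 carries the trifluoromethyl group.

The whole step as drawn: `C1C[N+:4]([O-:3])=[CH:1]C1.FC(F)(F)[N:7]=[CH2:5]>>FC(F)(F)[N:7]1[O:3][N:4]2CCC[C@H:1]2[CH2:5]1`

As drawn, from left to right, this step is a 1,3-dipolar cycloaddition of a nitrone to an imine. This way round is computed here as a rival to the other one; whether partners of these two kinds take it in an experiment is not said here.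

Reading the two sides against each other: C1-C5 forms and O3-N7 forms. C1 and C5 are both carbons, so the first of these joins carbon to carbon, and the second joins oxygen to nitrogen. C1-N4 drops to a single bond, and C5-N7 drops to a single bond. A new ring closes through C1, C5, N7, O3 and N4, fused to the old ring at C1 and N4. On the right, O3 sits between N4 and N7, C5 sits between C1 and N7, the trifluoromethyl group stays on N7, and the formal charges are gone. This path runs through the exo transition state.

Convention for these notes: what follows is electronic energy at B3LYP-D3(BJ)/def2-SVP in the gas phase wherever nothing else is named, with each barrier counted from the complex of the two partners. For the bonds, by bond order is meant the Wiberg bond order in the IAO basis, by charge the IAO charge.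

Look at C1 facing C5 and at O3 facing N7. 4% into the stretch of the path in which the bonds change, the electronic energy at B3LYP-D3(BJ)/def2-SVP in the gas phase stands at 11.3 kcal/mol above the complex of the two partners; C1-C5 is 2.54 Å long (bond order 0.10), O3-N7 is 2.59 Å long (0.06).

Where does the transition state lie? The transition state comes at 50% of the stretch of the path in which the bonds change. Judged by how far the bond changes have come at the transition state, 47% on average (under 40% early, over 60% late), the transition state is central; the per cent of the stretch says where it lies on the way, which is another measure.

How high is it? The climb to it comes out as a 21.6 kcal/mol barrier in electronic energy above the complex of the two partners at B3LYP-D3(BJ)/def2-SVP in the gas phase. Beside that stands a 25.1 kcal/mol barrier in electronic energy above the complex of the two partners at ωB97M-V/def2-TZVP//B3LYP-D3(BJ)/def2-SVP in the gas phase.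

Do C1-C5 and O3-N7 change together or one after the other? Along the path C1-C5 changes before O3-N7. Along the path the bonds change in one stage.

Which of the two new bonds has come further at the saddle point? At the transition state, C1-C5 is further along than O3-N7.

Now C1-C5 and O3-N7 once more, on the far side of the transition state. 76% into the stretch of the path in which the bonds change, the electronic energy at B3LYP-D3(BJ)/def2-SVP in the gas phase stands at 20.0 kcal/mol above the complex of the two partners; C1-C5 is 1.63 Å long (bond order 0.85), O3-N7 is 1.93 Å long (0.52).

The point at 76% of that stretch is not the path's end: its energy stands 3.3 kcal/mol above the minimum at the product end of the path. Across the step the calculation finds a reaction energy in electronic energy between the minima at the two ends of the path at B3LYP-D3(BJ)/def2-SVP in the gas phase that comes to 16.7 kcal/mol.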